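Both paths start from the same two molecules, the alkyne `C#CC` and the sulfenic acid `CCSO`, which carry their labels as `C[C:3]#[CH:5]` and `CC[S:1][OH:4]`. In the alkyne, C3 bears the methyl group and C5 bears a hydrogen, and the two carbons are joined by a triple bond. In the acid, S1 bears the ethyl group and is joined to O4, and O4 holds H4. The overall change has one form on both paths: in the same step, S1 bonds to one carbon of the alkyne, H4 passes from O4 to the other carbon, and O4-H4 breaks. Two bonds form and one breaks in each path. Sulfur keeps O4, now drawn with a double bond, and each product is a sulfoxide. C3-C5 is a triple bond in the alkyne and a double bond in each product.

The fork lies in which carbon takes which partner. The sulfur at more substituted carbon path, `C[C:3]#[CH:5].CC[S:1][OH:4]>>CC[S@:1]([C:3](C)=[CH2:5])=[O:4]`, forms C3-S1 and C5-H4. Its product `[CH2:5]=[C:3](C)[S@:1](=[O:4])CC` has sulfur and the methyl group on C3, and C5 is a methylene end. The sulfur at less substituted carbon path, `C[C:3]#[CH:5].CC[S:1][OH:4]>>CC[S@@:1](/[CH:5]=[CH:3]/C)=[O:4]`, forms C5-S1 and C3-H4. Its product `C/[CH:3]=[CH:5]/[S@@:1](=[O:4])CC` has sulfur on C5, and the methyl group and the former H4 on C3. Which carbon does sulfur reach over the lower barrier? How far has the hydrogen moved at each transition state, and how is charge spread over the reacting atoms? And do the two products differ in energy?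

The moving hydrogen is the place to begin, and by bond order is meant the Wiberg bond order in the IAO basis, by charge the IAO charge, at B3LYP-D3(BJ)/def2-SVP. Consider H4 on its way from O4 to C5. At the transition state of the sulfur at more substituted carbon path, O4-H4 and C5-H4 are about equally far along. The rival transfer carries H4 from O4 to C3. At the transition state of the sulfur at less substituted carbon path, O4-H4 and C3-H4 are about equally far along. As for where the saddle point lies between the two ends, the transition state is central in both paths.

The heights of the two saddle points come next. Unless the sentence names something else, read every energy as electronic energy at ωB97M-V/def2-TZVP on geometries from B3LYP-D3(BJ)/def2-SVP in the gas phase and every barrier as measured from the separated molecules. From the sulfur at less substituted carbon path to the sulfur at more substituted carbon path the barrier in electronic energy above the separated molecules at ωB97M-V/def2-TZVP//B3LYP-D3(BJ)/def2-SVP in the gas phase goes down by 3.1 kcal/mol, from 17.1 kcal/mol to 14.0 kcal/mol. On these barriers, the sulfur at more substituted carbon path is favoured over the sulfur at less substituted carbon path, of the paths computed.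

In what do the two saddle points differ? Several descriptors can be set side by side, and the two paths are about the same in the mean share of their change in bond order that the three forming and breaking bonds have made, the charge on O4, the charge on H4 and the synchronicity, all at the transition state. The alkyne carbons are the next atoms to examine. One saddle point has C3 with a charge of -0.01 e at the transition state of the sulfur at more substituted carbon path beside C5 with a charge of -0.36 e. The rival saddle point has C3 with a charge of -0.16 e at the transition state of the sulfur at less substituted carbon path beside C5 with a charge of -0.23 e. Turning to the atom that bonds to the alkyne, the charge on S1 at the transition state of the sulfur at more substituted carbon path, 0.58 e, is more negative than that at the transition state of the sulfur at less substituted carbon path, 0.62 e.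

The two sulfoxides remain to be compared. For the overall change from the starting molecules, the reaction energy in electronic energy between the separate, relaxed molecules of the two sides at ωB97M-V/def2-TZVP//B3LYP-D3(BJ)/def2-SVP in the gas phase on the sulfur at less substituted carbon path, -30.1 kcal/mol, and that on the sulfur at more substituted carbon path, -29.9 kcal/mol, are about the same. A second pair of barriers stands beside the first: the barrier in electronic energy above the separated molecules at B3LYP-D3(BJ)/def2-SVP in the gas phase on the sulfur at more substituted carbon path, 8.1 kcal/mol, is lower than that on the sulfur at less substituted carbon path, 11.5 kcal/mol.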